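Let us put the reactant on the board, `CC(=O)N1[CH2:7][CH:8]=[C:6](Cl)[CH2:1]1`, and read off what sits where. The ring has five atoms: the nitrogen, which carries the acetyl group, then C7, C8, C6 and C1. C7 and C1 flank the nitrogen, and each holds a hydrogen we want to follow, H7 on C7 and H1 on C1. Chlorine sits on C6, which is bonded to C1 on one side and to C8 on the other, and C8-C6 is the ring's double bond.

The full step on the board is `CC(=O)N1[CH2:7][CH:8]=[C:6](Cl)[CH2:1]1>>CC(=O)n1[cH:7][cH:8][c:6](Cl)[cH:1]1.[H][H]`. As drawn, from left to right, this step is a loss of dihydrogen from a five-membered ring (a 1,4-elimination across the ring). H7-H1 forms, and H7-C7 and C1-H1 break. C8-C6 drops to a single bond, while C7-C8 and C6-C1 each rise to a double bond.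

The forecaster reasoned that the electrons move in one closed cycle. That should give a single cyclic transition state with no intermediate, so the path would run in one stage. The forecaster judged the two carbon-hydrogen bonds nearly equivalent, and it expected them to break in step. The forecaster pictured both of them well stretched at the saddle point and the new bond between the hydrogens still long, so the transition state would be late. The forecaster argued that the electrons must be rearranged into a strong short bond hardly formed at the saddle point, and it expected that rearrangement to set the height of the barrier.

Now we walk the path. What follows is electronic energy at B3LYP-D3(BJ)/def2-SVP in the gas phase, with each barrier counted from the minimum at the reactant end of the path, wherever nothing else is named. The bond orders are of Wiberg's kind, in the IAO basis. For H7 and H1 and their two carbons, once 7% of the stretch of the path in which the bonds change lies behind, the electronic energy at B3LYP-D3(BJ)/def2-SVP in the gas phase has come to 35.5 kcal/mol above the minimum at the reactant end of the path; H7-H1 measures 1.57 Å (bond order 0.06), H7-C7 measures 1.23 Å (0.84), C1-H1 measures 1.22 Å (0.84).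

How many stages does this path have? The blind forecast that the path would run in one stage holds: the path has a single stage.

Where does the transition state lie? The transition state is reached at 37% of the stretch of the path in which the bonds change. The blind forecast that the transition state would be late does not hold: at the transition state the three forming and breaking bonds stand, on average, at 47% of their change in bond order; under 40% counts as early and over 60% as late, so it is central; the per cent of the stretch measures something else, the place on the way.

How high is that saddle point? The calculation gives a 61.8 kcal/mol barrier in electronic energy above the minimum at the reactant end of the path at ωB97M-V/def2-TZVP//B3LYP-D3(BJ)/def2-SVP in the gas phase. Beside it stands a 59.1 kcal/mol barrier in electronic energy above the minimum at the reactant end of the path at B3LYP-D3(BJ)/def2-SVP in the gas phase. The blind forecast of 46.0 kcal/mol for the barrier in electronic energy above the minimum at the reactant end of the path at B3LYP-D3(BJ)/def2-SVP in the gas phase was 13.1 kcal/mol too low.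

And do the bonds change together or one after the other? The blind forecast that the two bonds would change together along the path holds: along the path C1-H1 and H7-H1 change together. C1-H1 and H7-C7 are about equally far along at the transition state.

We turn back to H7 on C7 and H1 on C1: once 91% of the stretch of the path in which the bonds change lies behind, the electronic energy at B3LYP-D3(BJ)/def2-SVP in the gas phase has come to 33.4 kcal/mol above the minimum at the reactant end of the path; H7-H1 measures 0.77 Å (bond order 0.91), H7-C7 measures 2.05 Å (0.06), C1-H1 measures 2.04 Å (0.06). The path goes on beyond the point at 91% of that stretch: the energy there is still 17.4 kcal/mol above the minimum at the product end of the path. The step as a whole has a 16.0 kcal/mol reaction energy in electronic energy between the minima at the two ends of the path at B3LYP-D3(BJ)/def2-SVP in the gas phase.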